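`C[Si](C)(C)[C@:1]1(C)[CH:2]=[CH:8][O:9]1>>C[Si](C)(C)/[C:1](C)=[CH:2]\[CH:8]=[O:9]` and `C[C@@:1]1(c2c(F)c(F)c(F)c(F)c2F)[CH:2]=[CH:8][O:9]1>>C/[C:1](c1c(F)c(F)c(F)c(F)c1F)=[CH:2]/[CH:8]=[O:9]`.

The pair shown is made of two reactions of a single class: each time, from left to right as drawn, a four-electron ring opening of a 2H-oxete.

Both reactions start from the same kind of small ring and end in the same kind of open chain. Each left-hand side holds a four-membered ring of three carbons and one oxygen, with a carbon-carbon double bond inside it. Going round the ring, the atoms are C1, C2, C8 and O9. C1 is the saturated ring carbon, bonded to both C2 and O9, and it also carries a methyl group. C2 and C8 are the doubly bonded pair, and C8 closes the ring through O9. On each right-hand side the ring is gone: the same atoms form an open chain in the order C1, C2, C8, O9, ending in an aldehyde group at C8. O9-C1 breaks. C2-C1 rises to a double bond, O9-C8 rises to a double bond, and C8-C2 drops to a single bond.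

The one group that is changed stands on C1, an atom whose bonds change. In the trimethylsilyl member it is the trimethylsilyl group, with silicon bonded directly to C1. In the pentafluorophenyl member it is the pentafluorophenyl group, a six-carbon ring bearing five fluorines, bonded to C1 through one of its ring carbons. On the left-hand side that group is on the ring carbon holding O9; on the right-hand side it is on C1 at the end of the C2-C1 double bond, with O9 now three bonds from C1.

Reaction energies are ranked with their signs, the more negative being the lower, and not ranked at 1.0 kcal/mol or less apart; for both members the reaction energy is taken between the reactant and the product, each at its lowest located minimum, right-hand side less left-hand side; the same structures, optimised at B3LYP-D3(BJ)/def2-SVP, are used for both kinds of energy, and the harmonic frequencies come from that level; neither the level nor the medium changes: each number is a reaction energy at B3LYP-D3(BJ)/def2-SVP in the gas phase; each free energy is that of ideal gases at 1 atm and 298.15 K.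

In electronic energy, -28.3 kcal/mol is computed as the reaction energy of the trimethylsilyl member, -29.2 kcal/mol as that of the pentafluorophenyl member: a difference of 0.9 kcal/mol, too close to call.

Taken in free energy, the reaction energy is -28.6 kcal/mol in the trimethylsilyl member's case and -30.5 kcal/mol in the pentafluorophenyl member's: a difference of 1.9 kcal/mol, and the pentafluorophenyl member lies lower.

The difference, the pentafluorophenyl member's reaction energy less the trimethylsilyl member's, is what a formal exchange would cost or give: the pentafluorophenyl member's reaction forwards together with the trimethylsilyl member's backwards.

From electronic energy to free energy, -0.3 kcal/mol is the shift of the trimethylsilyl member's reaction energy and -1.3 kcal/mol that of the pentafluorophenyl member's; the difference was -0.9 kcal/mol and becomes -1.9 kcal/mol: a change of 1.0 kcal/mol.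

For this class the count runs over 368 pairs, which draw on 264 reactions: a pair's difference changes by a median of 0.4 kcal/mol, against 1.4 kcal/mol for a reaction energy alone, both as sizes; in eight pairs out of ten the change is 0.7 kcal/mol or less; for the 303 pairs that can be ranked in electronic energy, the ranking in free energy is the same in 290, reversed in none and too close to call in 13; the pairs counted for the class include this pair.

If a pair is a new one of this class, the difference in electronic energy is kept as the estimate in free energy, with 0.7 kcal/mol either way covering eight cases out of ten; the lower member stays the lower in 290 of 303 pairs that can be ranked; single reaction energies are shifted at least twice as much, 1.4 kcal/mol against 0.4 kcal/mol in the median; whether the harmonic treatment is right in itself, these counts do not say.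

This pair: a change of 1.0 kcal/mol in the difference, outside the 0.7 kcal/mol that covers eight pairs in ten; in electronic energy no lower member can be named, while in free energy the pentafluorophenyl member lies lower.

How often such an estimate holds was counted on some computed cases of the class; for further cases it may hold less often.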